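`CCC[C@@H:4]([SiH3:6])[C:3](C)=[O:7]>>CCC/[CH:4]=[C:3](\C)[O:7][SiH3:6]` is the propyl member, and `C[C:3](=[O:7])[C@@H:4](c1ccncc1)[SiH3:6]>>C/[C:3]([O:7][SiH3:6])=[CH:4]\c1ccncc1` is the 4-pyridyl member. As drawn, from left to right, either reaction is a 1,3-shift of a silyl group from carbon to oxygen.

The single change between the two structures is the group on C4: an unbranched chain of three carbons in the propyl member, and a six-membered ring with one nitrogen in the 4-pyridyl member, bound through the ring carbon opposite that nitrogen. Each reactant is a ketone. C3 bears a methyl group and is double-bonded to O7, and the adjacent carbon C4 bears one hydrogen, the varied group and the silyl group, whose silicon is Si6 and carries three hydrogens. In both reactions Si6-O7 forms and Si6-C4 breaks, so the silyl group passes from carbon to oxygen. C4-C3 rises to a double bond, and C3-O7 drops to a single bond. The varied group therefore stands directly on an atom that loses a bond, and its own bond to C4 is drawn unchanged on both sides. Each product is a silyl enol ether: O7 links Si6 to C3, C3 keeps its methyl group, and C4 keeps its hydrogen and the varied group. In the 4-pyridyl member, the new double bond ends on the carbon that bears the ring.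

The barriers are told in electronic energy, in the gas phase; no structure is optimised anew for either level: the geometries are those of B3LYP-D3(BJ)/def2-SVP; no lower barrier is named where the two lie within 1.0 kcal/mol; both members' barriers are counted from the reactant at its lowest located minimum. The propyl member's barrier stands at 29.6 kcal/mol and the 4-pyridyl member's at 25.0 kcal/mol at B3LYP/def2-SVP, a gap of 4.6 kcal/mol with the 4-pyridyl member as the lower. For the propyl member the barrier at B3LYP-D3(BJ)/def2-SVP is 30.7 kcal/mol, for the 4-pyridyl member it is 26.4 kcal/mol; between the two lies a gap of 4.3 kcal/mol, the 4-pyridyl member being the lower. The barriers move by +1.1 kcal/mol for the propyl member and by +1.4 kcal/mol for the 4-pyridyl member between B3LYP/def2-SVP and B3LYP-D3(BJ)/def2-SVP; the 4-pyridyl member's barrier less the propyl member's makes a gap of -4.6 kcal/mol before the change and of -4.3 kcal/mol after, a move of 0.3 kcal/mol. For the 196 pairs counted in this class, which 185 reactions make up, 0.7 kcal/mol is the median size of a barrier's move and 0.5 kcal/mol that of a gap's; eight of ten gaps move by 1.2 kcal/mol or less; of the 139 pairs whose gap is called at B3LYP/def2-SVP, the order is kept at B3LYP-D3(BJ)/def2-SVP by 109, turned round by 2 and too close to call for 28; this pair is one of those counted. Turning to a further pair of the class, the estimate of the gap at B3LYP-D3(BJ)/def2-SVP is the gap at B3LYP/def2-SVP, to within 1.2 kcal/mol in eight cases of ten; the barriers themselves move somewhat further: 0.7 kcal/mol in the median against 0.5 kcal/mol, less than twice as far; what is counted is how the change of level carries through a pair, not the error of either level. For this pair the gap's move is 0.3 kcal/mol: within the 1.2 kcal/mol of eight in ten; the order of the two holds, with the 4-pyridyl member the lower at B3LYP/def2-SVP as at B3LYP-D3(BJ)/def2-SVP.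

How often such an estimate holds was counted on some computed cases of the class; for further cases it may hold less often.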